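The forecaster could see the structures, the bonds that change, the level and the medium. It could see none of the calculated numbers. I start where it started, with the drawing.

`CC(=O)[C:2](C)=[N+:9]=[N-:5].C[C:1]#[C:4]c1ccco1>>CC(=O)[C@:2]1(C)[N:9]=[N:5][C:1](C)=[C:4]1c1ccco1`

The step drawn here, read from left to right, is a 1,3-dipolar cycloaddition of a diazo compound to an alkyne.

Partner A is `CC(=O)[C:2](C)=[N+:9]=[N-:5]`, which bears C2, N5 and N9, and partner B is `C[C:1]#[C:4]c1ccco1`, which bears C1 and C4.

I read the left side. C2 is the diazo carbon. It bears a methyl group and an acetyl group, and it is double-bonded to N9. N9 carries the positive formal charge and N5 the negative one. In partner B a triple bond joins C1 and C4. C1 bears a methyl group and C4 bears the furan ring.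

Now the right side. Five atoms make the new ring: C2, N9, N5, C1 and C4. C2-C4 forms. N5-C1 forms. C2-N9 drops to a single bond. C4-C1 is drawn triple on the left and double on the right. C2 now holds four single bonds: to the methyl group, the acetyl group, N9 and C4.

That much is plain from the drawing. The reasoning came next. The forecaster reasoned that the acetyl group on C2 would draw density out of the diazo unit. The forecaster reasoned that the furan ring on C4 would push density into the triple bond. It judged this pairing a reasonable match. It expected the internal alkyne and the new quaternary carbon at C2 to push the barrier up. It guessed one firm figure for the barrier.

For the geometry, the forecaster reasoned that C2 and C4 would be polarized toward each other. It expected overlap at carbon to be more advanced. It expected C2-C4 to be the shorter forming bond, and it expected N5-C1 to lag. The forecaster pictured the alkyne starting to bend and the diazo unit starting to pyramidalize, and it judged that the transition state would be central.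

Now the calculation. What shape has the path? The path runs in one stage.

I need energies from here on. The setting, unless another is named: electronic energy, ωB97M-V/def2-TZVP//B3LYP-D3(BJ)/def2-SVP, the gas phase, with a barrier measured from the separated molecules.

What does reaching the saddle point cost each partner? The electronic distortion energy of partner A at B3LYP-D3(BJ)/def2-SVP in the gas phase, 21.2 kcal/mol, is larger than that of partner B, 13.2 kcal/mol. The calculation also has an electronic interaction energy of -19.8 kcal/mol between the two distorted partners at the transition state at B3LYP-D3(BJ)/def2-SVP in the gas phase.

Next, the height of the pass. One height comes to a barrier of 14.5 kcal/mol above the separated molecules, in electronic energy at B3LYP-D3(BJ)/def2-SVP in the gas phase. The other I take as a barrier of 17.9 kcal/mol above the separated molecules, in electronic energy at ωB97M-V/def2-TZVP//B3LYP-D3(BJ)/def2-SVP in the gas phase. The blind forecast of 17.0 kcal/mol for the barrier in electronic energy above the separated molecules at ωB97M-V/def2-TZVP//B3LYP-D3(BJ)/def2-SVP in the gas phase came out 0.9 kcal/mol too low, which counts as a hit.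

And the whole step? Here I find a reaction energy of -52.9 kcal/mol between the separate, relaxed molecules of the two sides, in electronic energy at ωB97M-V/def2-TZVP//B3LYP-D3(BJ)/def2-SVP in the gas phase.

I turn to the geometry of the saddle point. The optimised structure has a C2-C4 distance of 2.32 Å at the transition state. The forecast of 2.25 Å for C2-C4 came out 0.07 Å too short, which counts as a hit.

I cross the ring to the other new bond. There the computed structure has an N5-C1 distance of 2.13 Å. The forecast of 2.45 Å for N5-C1 came out 0.32 Å too long. The guess that C2-C4 would be the shorter forming bond, with N5-C1 lagging, does not hold.

For scale, I set beside these a C2-C4 distance of 1.50 Å at the product end of the path and an N5-C1 distance of 1.42 Å.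

One more convention is needed now. Charges are IAO charges and bond orders are Wiberg bond orders in the IAO basis, at B3LYP-D3(BJ)/def2-SVP.

I read the new bonds again in these terms, with C2-C4 with a bond order of 0.26 at the transition state and N5-C1 with a bond order of 0.33. The bonds of the old skeleton stand as C2-N9 with a bond order of 1.24, C4-C1 with a bond order of 2.37 and N9-N5 with a bond order of 2.24.

Last question: where on the way is this saddle point? C2-C4 has covered 27% of the way to its product bond order, and N5-C1 has covered 30% of the way to its product bond order. The two forming bonds have made 28% of their change in bond order on average. The blind forecast that the transition state would be central does not hold: this is an early transition state.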